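The forecaster's first thought was that the dipole here would be a reluctant one. The drawing in front of it was `[N-:8]=[N+:9]=[O:3].CCOC(=O)C[C:6]#[CH:4]>>CCOC(=O)C[c:6]1[o:3][n:9][n:8][cH:4]1`. The step drawn here, read from left to right, is a 1,3-dipolar cycloaddition of nitrous oxide to an alkyne. Partner A is `[N-:8]=[N+:9]=[O:3]`, which bears O3, N8 and N9, and partner B is `[CH:4]#[C:6]CC(=O)OCC`, which bears C4 and C6.

Start with what the drawing tells anyone. Partner A is a chain of three atoms, with N8 at one end, N9 in the middle and O3 at the other end. N8 bears the formal minus charge and N9 the formal plus charge. Partner B ends in C4, which carries the hydrogen. Its other alkyne carbon, C6, carries a methylene, and that methylene leads on to the ester group. Two bonds form, O3-C6 and N8-C4. The ring that closes holds O3, N9, N8, C4 and C6, five atoms in all, and the side chain stays on C6.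

The forecaster reasoned that the pi system of the dipole was strongly held. It also expected no substituent on the dipole to help. The alkyne should be unactivated too, because a methylene would insulate the ester group. The forecaster judged that the barrier should stand above those of more common dipoles. It argued that N8 should be the better bond former and that C4 should be the more accessible carbon. The forecaster pictured N8-C4 as clearly the shorter contact at the transition state. Oxygen should be the harder end, so O3-C6 would stay stretched. The forecaster reasoned that closing this ring would release a moderate amount of energy and that the bonds would need heavy reorganising. It concluded that the transition state should lie around the middle of the path.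

Now for the calculation. What follows is free energy (harmonic, 1 M) at PBE0-D3(BJ)/def2-TZVP on geometries from B3LYP-D3(BJ)/def2-SVP in the gas phase, with each barrier counted from the complex of the two partners, wherever nothing else is named. The path runs in one stage. A synthetic chemist asks about the height of the climb before anything else. The climb comes out as a barrier of 31.5 kcal/mol above the complex of the two partners, in free energy (harmonic, 1 M) at PBE0-D3(BJ)/def2-TZVP//B3LYP-D3(BJ)/def2-SVP in the gas phase. The blind forecast of 31.0 kcal/mol for the barrier in free energy (harmonic, 1 M) above the complex of the two partners at PBE0-D3(BJ)/def2-TZVP//B3LYP-D3(BJ)/def2-SVP in the gas phase proved 0.5 kcal/mol too low, which counts as a hit.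

The next question is where the ring product lands. The step as a whole comes with a reaction energy of -40.0 kcal/mol between the minima at the two ends of the path, in free energy (harmonic, 1 M) at PBE0-D3(BJ)/def2-TZVP//B3LYP-D3(BJ)/def2-SVP in the gas phase.

Then there is the matter of how close the reacting ends get. For scale, the finished ring has an O3-C6 distance of 1.33 Å at the product end of the path and an N8-C4 distance of 1.37 Å. At the saddle point, the optimised structure has an N8-C4 distance of 1.99 Å at the transition state. The forecast of 2.05 Å for N8-C4 proved 0.06 Å too long, which counts as a hit. On the oxygen side, the same structure has an O3-C6 distance of 2.19 Å. The forecast of 2.35 Å for O3-C6 proved 0.16 Å too long.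

The frontier orbitals come next. Partner A brings the HOMO of partner A at -9.4 eV at B3LYP-D3(BJ)/def2-SVP and the LUMO of partner A at -0.5 eV at B3LYP-D3(BJ)/def2-SVP. Partner B brings the HOMO of partner B at -7.5 eV at B3LYP-D3(BJ)/def2-SVP and the LUMO of partner B at 0.1 eV at B3LYP-D3(BJ)/def2-SVP. Across the pair, the gap from the HOMO of partner B to the LUMO of partner A at B3LYP-D3(BJ)/def2-SVP, 7.0 eV, is smaller than the gap from the HOMO of partner A to the LUMO of partner B at B3LYP-D3(BJ)/def2-SVP, 9.4 eV.

How much charge crosses between the two molecules on the way up? The charges are IAO charges and the bond orders are of Wiberg's kind, in the IAO basis, at B3LYP-D3(BJ)/def2-SVP. Partner B has given up 0.11 e of charge at the transition state, and partner A has taken up 0.11 e of charge at the transition state. Looking at one atom of the alkyne, the calculation has a charge of -0.02 e on C6 at the reactant end of the path and then a charge of 0.04 e on C6 at the transition state.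

That leaves the question of how far the bonding has gone at the saddle point. The new contacts carry a bond order of 0.26 for O3-C6 and a bond order of 0.40 for N8-C4. The bonds inside the partners stand at a bond order of 1.42 for O3-N9, a bond order of 2.12 for N9-N8 and a bond order of 2.47 for C6-C4. O3-C6 has covered 22% of the way to its product bond order, and N8-C4 has covered 32% of the way to its product bond order. The two forming bonds have made 27% of their change in bond order on average. The blind forecast that the transition state would be central does not hold: this is an early transition state.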